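I start with the drawing: `CC(=O)OC[C:3](=[C:10]=[O:7])[C:2](C)=[O:8].C[C:6]#[C:9]C>>CC(=O)OC[c:3]1[c:10](=[O:7])[c:9](C)[c:6](C)[o:8][c:2]1C`. C3 carries an acetoxymethyl group and is double-bonded to C10. C10 is double-bonded to O7 as well and bears no other group. Next to C3 stands C2, with a methyl group and a double bond to O8. In the other molecule, a triple bond joins C6 and C9, and each of them carries one methyl group.

Now I count the changes. Two bonds form: O8-C6 and C10-C9. O8-C2 drops to a single bond, and so does C3-C10. C6-C9 drops from a triple to a double bond. C2-C3 gains double-bond character. The product holds a six-membered ring. O7 stays outside that ring, on C10.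

The step drawn here, read from left to right, is a [4+2] cycloaddition of an alpha-oxoketene with an alkyne to a 4H-pyran-4-one.

I take the structures as they stand: the saddle point and the minima on both sides were optimised at B3LYP-D3(BJ)/def2-SVP, in the gas phase. How high is the barrier there? What is the reaction energy? What does each other level give on those same geometries, and by how much does its barrier differ?

Now for the energies: barriers are counted from the separated molecules; unless something else is named they are given in electronic energy, in the gas phase, at B3LYP-D3(BJ)/def2-SVP. I begin with a 14.6 kcal/mol barrier in electronic energy above the separated molecules at B3LYP-D3(BJ)/def2-SVP in the gas phase. For the overall change I have a reaction energy of -61.3 kcal/mol in electronic energy between the separate, relaxed molecules of the two sides at B3LYP-D3(BJ)/def2-SVP in the gas phase.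

I change the basis set next and take a single point on the same geometries. The step now has a 13.3 kcal/mol barrier in electronic energy above the separated molecules at B3LYP-D3(BJ)/6-31G(d)//B3LYP-D3(BJ)/def2-SVP in the gas phase. Its overall change comes with a reaction energy of -61.6 kcal/mol in electronic energy between the separate, relaxed molecules of the two sides at B3LYP-D3(BJ)/6-31G(d)//B3LYP-D3(BJ)/def2-SVP in the gas phase. I note the shift: set against B3LYP-D3(BJ)/def2-SVP, B3LYP-D3(BJ)/6-31G(d)//B3LYP-D3(BJ)/def2-SVP lowers the barrier, counted from the separated molecules, by 1.3 kcal/mol, both in electronic energy in the gas phase.

One more single point on the same geometries remains. Here the step has a 21.0 kcal/mol barrier in electronic energy above the separated molecules at ωB97X-D/6-311+G(d,p)//B3LYP-D3(BJ)/def2-SVP in the gas phase. Its overall change comes with a reaction energy of -56.3 kcal/mol in electronic energy between the separate, relaxed molecules of the two sides at ωB97X-D/6-311+G(d,p)//B3LYP-D3(BJ)/def2-SVP in the gas phase. I note this shift as well: set against B3LYP-D3(BJ)/def2-SVP, ωB97X-D/6-311+G(d,p)//B3LYP-D3(BJ)/def2-SVP raises the barrier, counted from the separated molecules, by 6.4 kcal/mol, both in electronic energy in the gas phase.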